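Look at the groups on the reacting atoms, class, and start with the reactant, `C=[CH:5][C@H:7](O)[C@H:4](O)[N:2](C)C`. C4 carries a hydroxyl group and the nitrogen N2 with its two methyl groups. Next to it, C7 carries a second hydroxyl group. C7 is also joined to C5, and C5 is doubly bound to a methylene end. Here is the step you are asked about: `C=[CH:5][C@H:7](O)[C@H:4](O)[N:2](C)C>>O/[CH:7]=[CH:4]\O.C=[CH:5][N:2](C)C`. What must change? Compare the two sides and you can read it off. N2-C5 forms, C7-C5 breaks, C4-N2 breaks, and C4-C7 rises to a double bond. Notice what stays: the methylene end remains on C5, the two methyl groups remain on N2, and each hydroxyl group remains on its carbon. Two small molecules come out, one with both hydroxyl groups on the C4-C7 double bond, the other with N2 bound to C5. The atoms N2, C5, C7 and C4 make up a ring of four atoms at the transition state.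

What would you guess from the drawing alone? The forecaster reasoned that the hydroxyl oxygen on C4 could push out the dimethylamino group. It expected C4-N2 to loosen well before anything else moved. The forecaster thought the hydroxyl group on C7 would do nothing to weaken C7-C5 on its own. The forecaster argued that C7-C5 should break only once nitrogen began to bind C5. The forecaster judged a four-membered arrangement poorly suited to a smooth, synchronous path. The path should then run in two distinct stages through one transition state. The forecaster reasoned that the step had to pay for a broken carbon-carbon bond and a broken carbon-nitrogen bond in a four-center geometry. It expected the two hydroxyl groups and the new conjugation to pay some of that back. From that balance it guessed a figure for the barrier. The forecaster also expected the transition state to lie roughly midway between the two ends.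

Now walk the path with the calculation. Energies are given in electronic energy at B3LYP-D3(BJ)/def2-SVP in the gas phase, unless something else is named, and a barrier is counted from the minimum at the reactant end of the path. For the bonds, the bond orders are of Wiberg's kind, in the IAO basis.

Take a first stop on the climb and look at the distances around the nitrogen and C5. 26% into the stretch of the path in which the bonds change, the electronic energy at B3LYP-D3(BJ)/def2-SVP in the gas phase stands at 53.9 kcal/mol above the minimum at the reactant end of the path; N2-C5 is 1.76 Å long (bond order 0.47), C7-C5 is 1.68 Å long (0.88), C4-N2 is 1.50 Å long (0.90).

Where does the transition state lie? The transition state lies at 53% of the stretch of the path in which the bonds change. Look at those same distances again at that point. 53% into the stretch of the path in which the bonds change, the electronic energy at B3LYP-D3(BJ)/def2-SVP in the gas phase stands at 71.1 kcal/mol above the minimum at the reactant end of the path; N2-C5 is 1.52 Å long (bond order 0.87), C7-C5 is 2.14 Å long (0.40), C4-N2 is 1.64 Å long (0.72). The point at 53% of that stretch is not the path's end: its energy stands 65.8 kcal/mol above the minimum at the product end of the path. Next comes a reaction energy in electronic energy between the minima at the two ends of the path at B3LYP-D3(BJ)/def2-SVP in the gas phase that comes to 5.3 kcal/mol.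

How high is that top? The climb comes out as a barrier of 71.1 kcal/mol in electronic energy above the minimum at the reactant end of the path at B3LYP-D3(BJ)/def2-SVP in the gas phase. Beside it stands a barrier of 73.6 kcal/mol in electronic energy above the minimum at the reactant end of the path at ωB97M-V/def2-TZVP//B3LYP-D3(BJ)/def2-SVP in the gas phase. The blind forecast of 45.0 kcal/mol for the barrier in electronic energy above the minimum at the reactant end of the path at B3LYP-D3(BJ)/def2-SVP in the gas phase was 26.1 kcal/mol too low.

Next, the place of the transition state on the path. The blind forecast that the transition state would be central holds: judged by how far the bond changes have come, the transition state is central. Now set C4-N2 beside the other two bonds at that top. At the transition state, N2-C5 is further along than C4-N2, and C7-C5 is further along than C4-N2 at the transition state.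

Do the bonds change together or one after the other? Follow each bond to the middle of its change. N2-C5 reaches half of its change at 32% of the stretch of the path in which the bonds change, C7-C5 reaches half of its change at 47% of that stretch, and C4-N2 reaches half of its change at 63% of that stretch. Along the path C4-N2 lags behind N2-C5. So the guess that C4-N2 would loosen well before anything else moved does not hold. The blind forecast that C4-N2 would change before C7-C5 along the path has the numbers leaning against it: they put C7-C5 ahead, though not by enough on every measure for a firm call.

One more question remains, the shape of the path as a whole. The forecast that the path would run in two stages does not hold: the path has a single stage.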